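Exam question: for the reaction `CC[C:5](=[C:8]=[O:7])[C:10](C)=[O:9].C[C:3]#[CH:6]>>CC[c:5]1[c:8](=[O:7])[cH:6][c:3](C)[o:9][c:10]1C`, which bonds change, in what sequence, and how high is the barrier?

C5 carries an ethyl group and is bonded to the ketene carbon C8, which bears O7. C5 is also bonded to C10, which bears a methyl group and the carbonyl oxygen O9. In the alkyne, C3 carries a methyl group and C6 carries a hydrogen. Two bonds form, O9-C3 and C8-C6. The product as drawn holds a six-membered ring.

As drawn, from left to right, this step is a [4+2] cycloaddition of an alpha-oxoketene with an alkyne to a 4H-pyran-4-one.

The forecaster reasoned that C8 would be strongly electrophilic, held between two cumulated double bonds and drained by the neighbouring acetyl group. It reasoned that C6 would be the nucleophilic end of the alkyne and that attack on C8 would leave positive character on C3, stabilised by the methyl group. The forecaster expected C8-C6 to change ahead of O9-C3, which would form mostly beyond the saddle. The forecaster concluded that the descent would run in two stages, with the carbon-carbon bond complete before the oxygen closed the ring. The forecaster judged that the saddle would sit centrally on the path, with one bond along and the other barely begun. The forecaster reasoned that an alkyne would be a poor partner but that the ketene would be an unusually activated one.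

For the path itself, energies are given in electronic energy at B3LYP-D3(BJ)/def2-SVP in the gas phase, unless something else is named, and a barrier is counted from the complex of the two partners. Charges are IAO charges and bond orders are Wiberg bond orders in the IAO basis.

Take O9-C3 and C8-C6: 1% into the stretch of the path in which the bonds change, the electronic energy at B3LYP-D3(BJ)/def2-SVP in the gas phase stands at 13.5 kcal/mol above the complex of the two partners; O9-C3 is 2.55 Å long (bond order 0.02), C8-C6 is 2.43 Å long (0.09).

Where does the transition state lie? The transition state comes at 31% of the stretch of the path in which the bonds change. The blind forecast that the transition state would be central does not hold: judged by how far the bond changes have come at the transition state, 23% on average (under 40% early, over 60% late), the transition state is early; the per cent of the stretch says where it lies on the way, which is another measure.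

How high is the barrier? The calculation gives a 25.1 kcal/mol barrier in electronic energy above the complex of the two partners at ωB97M-V/def2-TZVP//B3LYP-D3(BJ)/def2-SVP in the gas phase. Next to it stands a 19.6 kcal/mol barrier in electronic energy above the complex of the two partners at B3LYP-D3(BJ)/def2-SVP in the gas phase. The blind forecast of 26.0 kcal/mol for the barrier in electronic energy above the complex of the two partners at B3LYP-D3(BJ)/def2-SVP in the gas phase came out 6.4 kcal/mol too high.

Which of O9-C3 and C8-C6 changes ahead of the other? The blind forecast that C8-C6 would change before O9-C3 along the path holds: along the path O9-C3 lags behind C8-C6. In the calculation, C8-C6 is half changed at 40% of the stretch of the path in which the bonds change, and O9-C3 is half changed at 63% of that stretch. Turning to the shape of the path, the blind forecast that the path would run in two stages does not hold: along the path the bonds change in one stage.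

Back to O9-C3 and C8-C6: 96% into the stretch of the path in which the bonds change, the electronic energy at B3LYP-D3(BJ)/def2-SVP in the gas phase stands at 40.4 kcal/mol below the complex of the two partners; O9-C3 is 1.49 Å long (bond order 0.97), C8-C6 is 1.49 Å long (1.04).

At 96% of that stretch the path is not yet at its end: the energy there lies 20.9 kcal/mol above the minimum at the product end of the path. The whole step comes to a -61.3 kcal/mol reaction energy in electronic energy between the minima at the two ends of the path at B3LYP-D3(BJ)/def2-SVP in the gas phase.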